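`O=C(c1ccc([C:8]#[N+:1][S-:3])cc1)C(F)(F)F.Br[C:4]#[CH:9]>>O=C(c1ccc(-[c:8]2[n:1][s:3][c:4](Br)[cH:9]2)cc1)C(F)(F)F`

`CCC(=O)c1ccc([C:8]#[N+:1][S-:3])cc1.Br[C:4]#[CH:9]>>CCC(=O)c1ccc(-[c:8]2[n:1][s:3][c:4](Br)[cH:9]2)cc1`

The two reactions shown share their class: either one, taken from left to right as drawn, is a 1,3-dipolar cycloaddition of a nitrile sulfide to an alkyne.

The two members differ at a single place: the carbonyl carbon on the benzene ring carries a trifluoromethyl group in the trifluoroacetyl member and an ethyl group in the propanoyl member. On the left-hand side of each reaction stand two molecules. One is a benzene ring with the acyl group at one end and the nitrile sulfide unit at the para position, drawn with a triple bond C8-N1, a positive charge on N1 and a negative charge on S3. The other is the alkyne, with its triple bond C9-C4, bromine on C4 and hydrogen on C9. The right-hand side of each reaction is one molecule, in which a five-membered ring of one nitrogen, one sulfur and three carbons is attached to the benzene ring. Two bonds form in both reactions: C8-C9 and S3-C4. The triple bonds C8-N1 and C9-C4 are gone, each atom pair staying joined as a ring bond on the right-hand side, and the formal charges on N1 and S3 are gone as well. On both sides the changed group is attached to the acyl carbon. The acyl carbon sits para to the benzene carbon bonded to C8. None of C8, N1, S3, C4 and C9 carries the changed group or stands next to it.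

Either member's reaction energy is a difference between the separate, relaxed molecules of the two sides: right-hand side less left-hand side; what is compared throughout is the electronic reaction energy in the gas phase; structures are not part of the comparison: reactants and products are those optimised at B3LYP-D3(BJ)/def2-SVP for both levels; reaction energies are ranked with their signs, the more negative being the lower, and not ranked at 1.0 kcal/mol or less apart.

For the reaction energy at B3LYP-D3(BJ)/def2-SVP the calculation returns -85.2 kcal/mol for the trifluoroacetyl member and -84.6 kcal/mol for the propanoyl member, 0.6 kcal/mol from each other: no lower member is named.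

The trifluoroacetyl member's reaction energy at ωB97M-V/def2-TZVP amounts to -92.5 kcal/mol, the propanoyl member's to -91.4 kcal/mol; the difference comes to 1.1 kcal/mol, and the lower value belongs to the trifluoroacetyl member.

Run the propanoyl member's reaction forwards and the trifluoroacetyl member's backwards, on paper: the energy of that exchange is the propanoyl member's reaction energy less the trifluoroacetyl member's.

The shifts from B3LYP-D3(BJ)/def2-SVP to ωB97M-V/def2-TZVP are -7.3 kcal/mol (the trifluoroacetyl member) and -6.8 kcal/mol (the propanoyl member); that takes the difference from +0.6 kcal/mol to +1.1 kcal/mol: a change of 0.5 kcal/mol.

For this class the count runs over 434 pairs, which draw on 325 reactions: signs aside, the median is 6.5 kcal/mol for a reaction energy's shift and 0.5 kcal/mol for a difference's change, and 1.1 kcal/mol bounds the change in eight pairs out of ten; a lower member can be named at B3LYP-D3(BJ)/def2-SVP in 229 pairs: at ωB97M-V/def2-TZVP the same member is lower in 199, the other in 6, and the call is too close in 24; this pair is one of the pairs counted for the class.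

If a further pair from the class is to be judged, no correction is applied: the difference at B3LYP-D3(BJ)/def2-SVP is taken over at ωB97M-V/def2-TZVP, and eight times out of ten that misses by 1.1 kcal/mol or less; of the 229 ranked pairs the ranking survives in 199; single reaction energies are shifted at least twice as much, 6.5 kcal/mol against 0.5 kcal/mol in the median; what is measured is the change of level, not the error of either level.

For this pair the rule is off by 0.5 kcal/mol, a miss within the 1.1 kcal/mol that covers eight pairs in ten; at B3LYP-D3(BJ)/def2-SVP no lower member can be named, while at ωB97M-V/def2-TZVP the trifluoroacetyl member lies lower.

How often such an estimate holds was counted on some computed cases of the class; for further cases it may hold less often.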